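Which bonds have to be made and which broken? Read them off the labels in the reaction as drawn: `C1CC(C)(C)[C@H]2[C@@]([C@H](/[CH:4]=[N:1]/c3ccc(F)cc3)C(C=O)=CC2)(C1)C.C1[N:12]([C@@H](CC1)[C:5]([OH:8])=[O:3])/[CH:11]=[CH:9]/C>>[NH:1]([C@@H:4]([C@H:9](C)/[CH:11]=[N+:12]1/[C@H]([C:5](=[O:3])[O-:8])CCC1)[C@@H]1C(=CC[C@@H]2[C@]1(C)CCCC2(C)C)C=O)c1ccc(F)cc1`. C4-C9 forms, N1-H8 forms and H8-O8 breaks. In the reactants H8 is bonded to O8 of the carboxylic acid group; in the product it is bonded to N1, which also bears the fluorophenyl ring. C4-N1 becomes a single bond, C11-C9 drops to a single bond, and N12-C11 becomes a double bond. In the product N12 carries a formal positive charge and O8 a formal negative one. The change drawn is an addition of a proline enamine to an imine.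

What can you ask of this step? How high is its saddle point? Does the answer depend on the kind of energy you quote? Does it depend on where you put the zero?

Fix the terms before any number: the measure is gas-phase electronic energy, from the isolated molecules, save where noted. A neural network potential named OrbMol v2 yielded coordinates and energies.

So how high? The saddle point of this step carries a barrier of 6.5 kcal/mol, in electronic energy, above the isolated molecules. The path was traced from one starting conformer.

What happens when you change the kind of energy? The next stop is free energy, with a particular treatment of the low modes. Low modes after Grimme means that each vibration's entropy is placed between that of a harmonic oscillator and that of a free rotor, a softer vibration lying closer to the rotor, while zero-point energy and enthalpy stay harmonic. The barrier measured from the separate molecules climbs by 18.5 kcal/mol when free energy (298 K, 1 atm, Grimme's treatment of low modes) takes the place of electronic energy. The saddle point then carries a barrier of 25.0 kcal/mol, in free energy, above the separate molecules.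

Now keep the saddle point and move the zero. With two partners you have two places to count from: the partners apart, or the partners in contact in a single minimum. How far apart do those two zeros lie? Counting from the two partners' complex instead of the separate molecules adds 12.2 kcal/mol to the electronic barrier. Seen from there, the saddle point carries a barrier of 18.7 kcal/mol, in electronic energy, above the complex of the two partners. Beside it goes a barrier of 21.2 kcal/mol, in free energy, above the complex of the two partners.

And where does the step lead? This step has a reaction energy of 1.4 kcal/mol, in electronic energy, from one end of the path to the other (from the complex, not from the isolated molecules). The potential imitates ωB97M-V with def2-TZVPD. To agree with DFT on steps of this kind, the energy of the saddle point was lowered by three tenths of a kcal/mol.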